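Two imino groups and a methylene group sit on or next to the reacting atoms of `[H]/N=[C:5]1/[N:8]=[CH:7]C/[C:2]1=N\[H]>>[H]/N=[C:2]1\C[CH:7]1[N:8]=[C:5]=N`. A class means here the same pattern of bonds that form, break or change their order, between the same elements; its members are steps of two public data sets, computed anew.

What is the reactant? It is a neutral five-membered ring of four carbons and one nitrogen. N8 is the ring nitrogen, doubly bonded to C7 and singly bonded to C5. C7 carries one hydrogen and is joined to the methylene carbon of the ring, and that methylene carbon is joined to C2. C2 and C5 are bonded to each other. Each of them carries an exocyclic imino group, and the nitrogen of each imino group bears one hydrogen.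

How are the reacting atoms linked as drawn? They are bonded in the sequence C2, C5, N8, C7. The methylene carbon stands outside this sequence and bridges its two ends. N8 carries no hydrogen, and C2 and C5 carry none either.

Which bonds change? C2-C7 forms, between the two ring atoms that flank the methylene carbon. C5-C2 breaks. C5-N8 rises to a double bond, and C7-N8 drops to a single bond. At the saddle point, C2, C5, N8 and C7 form a ring of four atoms.

What is new in the product? It holds a three-membered ring of C2, C7 and the methylene carbon. C2 bears its imino group on that ring. C7 bears a hydrogen and, through N8, a carbodiimide group centred on C5, whose other nitrogen carries a hydrogen.

Geometries from B3LYP-D3(BJ)/def2-SVP; on them electronic energies in the gas phase, barriers from the minimum at the reactant end of the path.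

From B3LYP/def2-SVP to B3LYP-D3(BJ)/def2-SVP this step's barrier goes from 90.7 kcal/mol to 91.1 kcal/mol: by +0.4 kcal/mol. For that change the class's median is -0.6 kcal/mol over 135 steps computed alike; eight of ten lie between -1.4 kcal/mol and +0.3 kcal/mol; this step lies over the upper end of that span. What to allow for on a next step of this class computed alike: 0.9 kcal/mol around the barrier at B3LYP/def2-SVP with the class's median added, as in eight of ten or more of these steps. For this step the sum did not come within the allowance: 90.1 kcal/mol, 1.0 kcal/mol from its barrier at B3LYP-D3(BJ)/def2-SVP; with nothing added the two barriers lie 0.4 kcal/mol apart; this step is itself among the 135 steps counted.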